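In the nitrile oxide `Br[C:5]#[N+:3][O-:4]`, three atoms in a row take part: O4 carries a formal negative charge, N3 a formal positive charge, and C5, at the other end of the chain, carries the bromine. In the alkene `C/[CH:6]=[CH:7]\c1cc(F)cc(F)c1`, the double bond joins C6 and C7, and its two carbons are unlike. C6 bears a methyl group, C7 bears a phenyl ring with two fluorine atoms, and each has one hydrogen. As drawn, the two substituents stand on the same side of the double bond. The ends of the three-atom chain are unlike as well, one being oxygen and the other a carbon with bromine. Two pairings of these ends are open, and each closes a ring of five atoms.

Path 2, drawn as `Br[C:5]#[N+:3][O-:4].C/[CH:6]=[CH:7]\c1cc(F)cc(F)c1>>C[C@@H:6]1[O:4][N:3]=[C:5](Br)[C@@H:7]1c1cc(F)cc(F)c1`, forms C5-C7 and O4-C6: the carbon with bromine bonds to the carbon with the aryl ring, and oxygen bonds to the carbon with the methyl group. Path 1, drawn as `Br[C:5]#[N+:3][O-:4].C/[CH:6]=[CH:7]\c1cc(F)cc(F)c1>>C[C@H:6]1[C:5](Br)=[N:3][O:4][C@H:7]1c1cc(F)cc(F)c1`, forms C5-C6 and O4-C7, the opposite pairing. In both, two bonds form, N3-C5 drops from a triple to a double bond, and C6-C7 drops to a single bond. The bromine stays on C5 in both products. The structures leave several matters open. How far have the forming bonds come at each transition state, and how evenly? What barrier does each path show, and what reaction energy goes with it?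

Take path 2. By bond order is meant the Wiberg bond order in the IAO basis, at B3LYP-D3(BJ)/def2-SVP. At its transition state the reacting atoms form a ring of five atoms. In the optimised structure, C5-C7 stands at 27% of its change in bond order at the transition state of path 2, and O4-C6 stands at 23% of its change in bond order.

Path 1 also passes through a ring of five reacting atoms, with the other pairing. Here C5-C6 stands at 28% of its change in bond order at the transition state of path 1, and O4-C7 stands at 17% of its change in bond order.

Now the heights of the two paths. Energies are given in electronic energy at ωB97M-V/def2-TZVP//B3LYP-D3(BJ)/def2-SVP in the gas phase and a barrier is counted from the separated molecules, unless something else is named. Setting the two transition states side by side, from path 2 to path 1 the barrier in electronic energy above the separated molecules at ωB97M-V/def2-TZVP//B3LYP-D3(BJ)/def2-SVP in the gas phase goes up by 1.9 kcal/mol, from 9.9 kcal/mol to 11.8 kcal/mol. With that gap in view, path 2 is favoured over path 1, of the paths computed.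

What sets the two transition states apart? On their position along the path, the transition state is early in both paths. As for the forming bonds, the mean share of their change in bond order that the two forming bonds have made at the transition state of path 2, 25%, and that at the transition state of path 1, 22%, are about the same. How evenly do the two new bonds of each path move? In the calculation, the synchronicity at the transition state of path 2, 0.93, is larger than that at the transition state of path 1, 0.76.

The products are isomers, and they can be compared directly. For the overall change, the reaction energy in electronic energy between the separate, relaxed molecules of the two sides at ωB97M-V/def2-TZVP//B3LYP-D3(BJ)/def2-SVP in the gas phase on path 1, -57.7 kcal/mol, is higher than that on path 2, -58.8 kcal/mol. For the level of the geometries themselves, the barrier in electronic energy above the separated molecules at B3LYP-D3(BJ)/def2-SVP in the gas phase on path 2, 5.1 kcal/mol, and that on path 1, 6.0 kcal/mol, are about the same.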